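`C/[N:4]=[CH:2]/[O:8][C:7](=O)C1CCCC1>>C[N:4]([CH:2]=[O:8])[C:7](=O)C1CCCC1`

`C/[N:4]=[CH:2]/[O:8][CH:7]=O>>C[N:4]([CH:2]=[O:8])[CH:7]=O`

Read from left to right, both reactions drawn here are of one class: each is a Mumm rearrangement.

One swap separates the two drawings: the cyclopentyl member has a cyclopentyl ring on C7 where the hydrogen member has a hydrogen. Reading the reactants from the left: a methyl group sits on N4, and N4 is double-bonded to C2. C2 carries one hydrogen and a single bond to O8. O8 links on to C7, a carbonyl carbon with its own doubly bonded oxygen. In the hydrogen member C7 is a formyl carbon; in the cyclopentyl member it is the carbonyl carbon of a cyclopentanecarbonyl group, with the five-membered ring attached through one ring carbon. The bond changes are the same for both reactions: N4-C7 forms and O8-C7 breaks, C2-O8 rises to a double bond, and C2-N4 drops to a single bond. The changed group stands directly on C7, an atom that gains one bond and loses another. In each product N4 is bonded to three carbons: the methyl carbon, C2 and C7. C2 is now a formyl carbon with O8 as its carbonyl oxygen. The hydrogen member's product has two formyl groups on N4; the cyclopentyl member's has one formyl group and one cyclopentanecarbonyl group.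

At 1.0 kcal/mol or less a gap counts as too close to call; the barriers are given in electronic energy, in the gas phase; for either member a barrier is the height above the reactant at its lowest located minimum; both levels use one set of geometries, optimised at B3LYP-D3(BJ)/def2-SVP.

At B3LYP-D3(BJ)/def2-SVP, the cyclopentyl member has a barrier of 19.2 kcal/mol and the hydrogen member one of 22.8 kcal/mol; the gap is 3.6 kcal/mol, and the lower barrier is the cyclopentyl member's.

At ωB97M-V/def2-TZVP one finds a barrier of 21.1 kcal/mol for the cyclopentyl member and of 23.8 kcal/mol for the hydrogen member: the two lie 2.7 kcal/mol apart, and the cyclopentyl member has the lower barrier.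

With the change of level the cyclopentyl member's barrier moves by +1.9 kcal/mol and the hydrogen member's by +1.0 kcal/mol; with its sign, as the hydrogen member's barrier less the cyclopentyl member's, the gap reads +3.6 kcal/mol and then +2.7 kcal/mol: a move of 0.9 kcal/mol.

Across 136 counted pairs of 109 reactions in this class, by size, the median move is 1.9 kcal/mol for a barrier and 0.5 kcal/mol for a gap, and eight gaps of ten move by 0.9 kcal/mol or less; 70 of the pairs have a gap that is called at B3LYP-D3(BJ)/def2-SVP: at ωB97M-V/def2-TZVP the order is kept in 63 of these, turned round in none and too close to call in 7; this pair is among those counted.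

When a further pair of the class is taken up, the gap at ωB97M-V/def2-TZVP is estimated as the gap at B3LYP-D3(BJ)/def2-SVP, plus or minus 0.9 kcal/mol in eight cases of ten; a barrier by itself moves by 1.9 kcal/mol in the median, at least twice as far as a gap (0.5 kcal/mol); none of these numbers says how accurate either level is.

Worked on this pair: a move of 0.9 kcal/mol, within the allowance of 0.9 kcal/mol; and the order stands: the lower barrier is the cyclopentyl member's at B3LYP-D3(BJ)/def2-SVP and at ωB97M-V/def2-TZVP.

How often such an estimate holds was counted on some computed cases of the class; for further cases it may hold less often.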